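Which bonds, between which labelled atoms, must be made and broken in `CCOC(=O)[N-:7]/[N+:3](C)=[N:2]/C.C[CH:9]=[CH2:1]>>CCOC(=O)[N:7]1[N:3](C)[N:2](C)[C@@H:9](C)[CH2:1]1`? As drawn, from left to right, this step is a 1,3-dipolar cycloaddition of an azimine to an alkene. Two bonds form, N2-C9 and N7-C1, and none breaks. N2-N3 drops to a single bond, and C9-C1 drops to a single bond. The azimine `CCOC(=O)[N-:7]/[N+:3](C)=[N:2]/C` is an open chain of three nitrogen atoms, N7, N3 and N2, with N3 as its middle atom. N7, at one end of the chain, has a formal negative charge and bears the ethoxycarbonyl group through that group's carbonyl carbon. N3 has a formal positive charge and carries a methyl group. N2, at the other end of the chain, carries a methyl group as well. The alkene `[CH2:1]=[CH:9]C` has two unlike ends: C1 is a methylene end with two hydrogens, and C9 bears one hydrogen and a methyl group. In the product `CCOC(=O)[N:7]1[CH2:1][C@H:9](C)[N:2](C)[N:3]1C`, the atoms N7, N3, N2, C9 and C1 make up a five-membered ring, and no atom has a formal charge. C9 is drawn there as a stereocentre. Each barrier stands above the separated molecules; a solvent model enters by single points alone, on the geometries optimised in the gas phase; all barriers rest on electronic energies from B3LYP-D3(BJ)/def2-SVP. The transition state computed for this step is the endo one. From the gas phase to a conductor-like polarizable continuum model of toluene this step's barrier goes from 6.6 kcal/mol to 9.3 kcal/mol: the change of medium shifts the barrier by +2.7 kcal/mol. Taking the 203 counted steps of the class together, eight of ten shifts lie from +1.0 kcal/mol to +3.5 kcal/mol, around a median of +2.3 kcal/mol; this step is one of the counted; it lies within that span. For a further step that belongs to this class, add 2.3 kcal/mol to its barrier in the gas phase to estimate the one in the conductor-like model of toluene, the margin being 1.3 kcal/mol, the span's greatest distance from the median; no error of a continuum model is in that margin, only the spread of the shift; the margin of this class is larger than half of its median shift (1.3 kcal/mol against 2.3 kcal/mol): in eight of ten counted steps the barrier shifts the same way, by +1.0 kcal/mol at one end and +3.5 kcal/mol at the other. For the step at hand, 6.6 kcal/mol plus 2.3 kcal/mol gives 8.9 kcal/mol; in the conductor-like model of toluene the calculation finds 9.3 kcal/mol, so that 0.4 kcal/mol lies between the two, inside the margin; without the 2.3 kcal/mol of the rule the gap is 2.7 kcal/mol. On the same geometries the more reliable ωB97M-V/def2-TZVP gives this step a gas-phase barrier of 14.1 kcal/mol.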